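`CC(=O)[CH:1]=[N+:8]=[N-:6].COC(=O)[C:3]#[C:5]C(F)(F)F`

Which bonds have to be made, and which have to lose order, among C1, C3, C5, N6 and N8 in `CC(=O)[CH:1]=[N+:8]=[N-:6].COC(=O)[C:3]#[C:5]C(F)(F)F>>COC(=O)[C:3]1=[C:5](C(F)(F)F)[N:6]=[N:8][C@H:1]1C(C)=O`?

As drawn, from left to right, this step is a 1,3-dipolar cycloaddition of a diazo compound to an alkyne.

What is the diazo partner? Its diazo carbon, C1, carries one hydrogen and an acetyl group, whose carbonyl carbon is bonded directly to C1. C1 is double-bonded to N8, which bears a formal positive charge. N8 is in turn double-bonded to the terminal nitrogen N6, which bears a formal negative charge.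

What is the alkyne partner? Its carbon-carbon triple bond is C3-C5. C3 carries a methyl ester group and C5 a trifluoromethyl group, and neither alkyne carbon bears a hydrogen.

Which atoms are joined? The two ends of the diazo chain, C1 and N6, meet the two alkyne carbons. The diazo carbon goes to the ester-bearing carbon, and C1-C3 forms. The terminal nitrogen goes to the carbon with the trifluoromethyl group, and N6-C5 forms.

What happens to the bonds already present? C1-N8 drops to a single bond. C3-C5 drops to a double bond. N8-N6 stands as a double bond in both drawings. No bond is drawn as broken.

What is new in the product? A ring of five atoms now runs through C1, C3, C5, N6 and N8, and the formal charges are gone. C1 is drawn as a stereocentre, bearing its hydrogen and its acetyl group inside that ring's frame.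

On geometries from B3LYP-D3(BJ)/def2-SVP throughout: electronic energies in the gas phase, with barriers from the separated molecules.

This step's barrier is 12.2 kcal/mol at M06-2X/def2-TZVP and 10.4 kcal/mol at ωB97M-V/def2-TZVP: it moves by -1.8 kcal/mol. That move has a median of -1.9 kcal/mol in its class (226 steps computed alike) and runs from -2.4 kcal/mol to -1.4 kcal/mol in eight of ten: this step lies inside that span. In eight of ten or more of these steps the class's median, added to the barrier at M06-2X/def2-TZVP, gave the barrier at ωB97M-V/def2-TZVP to within 0.5 kcal/mol: on a next step of the class computed alike allow for that much. This step's own sum, 10.3 kcal/mol, misses its barrier at ωB97M-V/def2-TZVP by 0.1 kcal/mol: within the allowance.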